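Bonds to make and break in `Brc1ccc(-[c:11]2[n:6][n:9][cH:10][n:7][n:3]2)cc1.CO[C:2]#[CH:5]>>CO[C:2]1=[CH:5][C@:11]2(c3ccc(Br)cc3)[N:6]=[N:9][C@H:10]1[N:7]=[N:3]2`: C11-C5 and C10-C2 form, and every other drawn change is a change of bond order. As drawn, from left to right, this step is a Diels-Alder reaction of an azine with an alkyne.

The azine is `Brc1ccc(-[c:11]2[n:6][n:9][cH:10][n:7][n:3]2)cc1`, a six-membered ring of four nitrogens and two carbons, running C11, N6, N9, C10, N7, N3. C11 carries the para-bromophenyl group and C10 carries a hydrogen. These two carbons stand opposite each other in the ring, with a pair of nitrogens on either side. The alkyne is `[CH:5]#[C:2]OC`, methoxyacetylene, with its triple bond between C2 and C5. C2 carries the methoxy group through oxygen and C5 carries a hydrogen. The pairing as drawn: C5 bonds to the aryl-bearing C11, and the methoxy carbon C2 bonds to the hydrogen-bearing C10.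

In the azine ring, C11-N3, C11-N6, N7-C10 and N9-C10 each drop to a single bond. N3-N7 rises to a double bond, and so does N6-N9. In the alkyne, C5-C2 drops to a double bond.

New in `CO[C:2]1=[CH:5][C@:11]2(c3ccc(Br)cc3)[N:6]=[N:9][C@H:10]1[N:7]=[N:3]2` is a bicyclic skeleton: C11 and C10 are its bridgeheads, tied by three two-atom bridges. C11 now bears the aryl group, C5, N3 and N6, and C10 bears hydrogen, C2, N7 and N9. The carbon bridge has the methoxy group on C2 and a hydrogen on C5.

B3LYP-D3(BJ)/def2-SVP, gas phase, for energies, geometries and harmonic frequencies alike; in this class two molecules meet at the saddle point, and both barriers count from the separated molecules. A barrier with zero-point energy is the electronic barrier plus the change in the energy that vibrations retain at absolute zero. A correction of +0.7 kcal/mol leads from this step's barrier of 14.1 kcal/mol in electronic energy to 14.8 kcal/mol with zero-point energy. Over 182 counted steps of the class: a median correction of +1.1 kcal/mol, +0.8 kcal/mol to +1.5 kcal/mol for four in five; this step's correction lies under that range. Once 1.1 kcal/mol was added, the electronic barrier came within the margin, 0.4 kcal/mol, of the barrier with zero-point energy in at least four of five counted steps; estimate a further step likewise. Checked on this step itself: 15.2 kcal/mol from the rule, 14.8 kcal/mol from the calculation, a distance of 0.4 kcal/mol, inside the margin; the margin is the greater distance from the median to an end of the range, so a step past the end nearer the median may still fall inside it.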